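On seeing `C(#Cc1cncc(OC[C@@H]2CC[N:2]2CCC[CH2:6][Br:7])c1)c1cc(F)cc(F)c1>>[C@H]1(CC[N+:2]21[CH2:6]CCC2)COc1cc(C#Cc2cc(cc(F)c2)F)cnc1.[Br-:7]`, the forecaster thought about charge: a neutral molecule should give an ion pair, and nothing in the gas phase would cushion those charges. The change drawn is a displacement of bromide by an amine of the same chain, which closes a ring. In the product, one positively charged atom is shared by a four-membered ring and a five-membered ring. The bonds at stake are N2-C6, which forms, and C6-Br7, which breaks.

As a bench chemist I would look at the forecaster's reasons in two groups, those for an easier step and those for a harder one. The forecaster judged bromide a good leaving group and C6 an unhindered primary carbon, and it reasoned that both would help. The tether should hold the nitrogen lone pair close to C6. The forecaster argued that the ring closure could not quite reach a straight line of attack. It reasoned that the angle through N2, C6 and Br7 would bend somewhat. It thought the ring nitrogen would have a lone pair with more s character, and it inferred a slightly weaker nucleophile. The forecaster judged these opposing factors and named one figure for the barrier.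

For the geometry, the forecaster pictured a late transition state, since the charges would have to separate substantially before the energy turned over. It expected C6-Br7 to be stretched and the forming N2-C6 bond to be short. It reasoned that the ring constraint would keep N2-C6 a little longer than a fully late structure would suggest.

A neural network potential named OrbMol v2 produced geometries and energies. Turning to the numbers, the scale is gas-phase electronic energy, from the minimum on the reactant side. The step carries a barrier of 24.6 kcal/mol. The blind forecast of 26.0 kcal/mol for the barrier lies 1.4 kcal/mol over the calculated value. Next comes a reaction energy of -3.4 kcal/mol, from one end of the path to the other, with the products still together as an ion pair. The barrier is that of one starting conformer.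

Now the two bonds that change. GFN2-xTB gave the bond orders, of Wiberg's kind. The two appear as N2-C6 with a bond order of 0.36 in the transition state and C6-Br7 with a bond order of 0.54. For the ring-closing bond the calculation shows N2-C6 of length 1.98 Å at the transition state. The guess of 2.05 Å for N2-C6 is 0.07 Å longer than the calculated value. The closed ring then has N2-C6 of length 1.49 Å at the product end of the path. For the bond to bromine there is a C6-Br7 distance of 1.95 Å at the start of the path, set against a C6-Br7 distance of 2.50 Å at the saddle point. The forecast of 2.60 Å for C6-Br7 is 0.10 Å longer than the calculated value. The potential mimics ωB97M-V with def2-TZVPD.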